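The step `c1ccc([c:5](c1C(N(C)C)=O)[O-:6])NC(=O)c1nn(-c2ccc(cc2)C#C)c(cc1C)=O.[CH3:4][Br:2]>>Cc1c(C(Nc2cccc(C(N(C)C)=O)[c:5]2[O:6][CH3:4])=O)nn(c(=O)c1)-c1ccc(cc1)C#C.[Br-:2]` has one bond to make, O6-C4, and one bond to break, C4-Br2. The drawing shows a halide displacement at carbon by an aryloxide. In the substrate, O6 is bonded to the ring carbon C5 and bears the negative charge; C4 is the methyl carbon of the bromomethane, bonded to Br2. In the products, C4 is bonded to O6, and Br2 is bromide and bears the charge. The dimethylamide group and the other substituents are drawn unchanged on both sides. How high is the barrier of this step? And what does that one word stand for, once a kind of energy and a zero have to be named?

One convention comes before any number: barriers start from the separate molecules, in gas-phase electronic energy, save where noted. Both energies and geometries come from OrbMol v2 (a neural network potential). The saddle point of the step carries a barrier that comes to 8.4 kcal/mol in electronic energy above the separate molecules. The treatment of low modes after Grimme gives each vibration an entropy between that of a harmonic oscillator and that of a free rotor, the closer to the rotor the softer the vibration, while zero-point energy and enthalpy stay harmonic. With that treatment the same saddle point carries a barrier that comes to 21.2 kcal/mol in free energy (1 atm, 298 K, Grimme's treatment of low modes) above the separated molecules. The barrier counted from the isolated molecules rises by 12.8 kcal/mol when free energy replaces electronic energy. The path started from a single starting conformer.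

What of the zero? The substrate and the bromomethane also form a bound pair, a minimum of its own on the reactant side. For that minimum this step has a barrier that comes to 18.7 kcal/mol in electronic energy above the partners' complex. From the complex of the two partners the electronic barrier is 10.3 kcal/mol higher than from the separate molecules. The free-energy counterpart is a barrier that comes to 19.5 kcal/mol in free energy above the partners' complex. The potential approximates ωB97M-V/def2-TZVPD.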